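Notes to self on the chloro-substituted allyl vinyl ether rearrangement. What the forecaster could see: the two drawn structures, the bonds that change, the level and the medium. What it could not see: any length, any bond order, any energy from the calculation.

Structures as drawn. The reactant is `C[C:4]([O:2][C@H:1](Cl)[CH:8]=[CH2:9])=[CH2:7]` and the product is `C[C:4](=[O:2])[CH2:7][CH2:9]/[CH:8]=[CH:1]/Cl`. O2 links C4 and C1. C4 carries a methyl group and the methylene end C7. C1 carries the chlorine and the vinyl group made of C8 and C9. C7-C9 forms. O2-C1 breaks. In the drawings C4-O2 rises to a double bond and C1-C8 rises to a double bond. C7-C4 drops to a single bond, and C8-C9 drops to a single bond. The reacting atoms C7, C4, O2, C1, C8 and C9 form a ring of six atoms at the transition state, and its shape is a chair.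

Now the forecast, retold briefly. The forecaster reasoned that the chlorine on C1 would weaken the breaking carbon-oxygen bond by stabilising positive charge growing on C1. It thought that the same chlorine also pulls electrons away, so the net effect on the barrier should be only a small lowering relative to the plain parent ether. The forecaster argued that the methyl group on C4 would help the developing carbonyl. On the barrier, it therefore expected a value a little under the usual one for the unsubstituted parent. For the geometry, the forecaster assumed that rearrangements of this kind have bond breaking running ahead of bond forming. It expected a long forming distance for the new carbon-carbon bond and an already stretched carbon-oxygen distance, which the chlorine should stretch further. As for the position of the saddle point, the forecaster reasoned that turning an enol ether into a ketone should release a lot of free energy. The forecaster judged the transition state to be early because the forming bond would still be long.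

On to the calculation, geometry to start with. The optimised saddle point has C7-C9 measuring 2.39 Å at the transition state, against C7-C9 measuring 1.54 Å at the product end of the path. The blind forecast of 2.25 Å for C7-C9 at the transition state came out 0.14 Å too short, which counts as a hit. The other bond of the pair appears as O2-C1 measuring 1.89 Å, starting from O2-C1 measuring 1.38 Å at the reactant end of the path. On this distance, the blind forecast of 1.95 Å for O2-C1 at the transition state came out 0.06 Å too long, which counts as a hit.

Next question: how far have the bonds come at the saddle point? A convention to keep in mind: by bond order is meant the Wiberg bond order in the IAO basis, by charge the IAO charge, at B3LYP-D3(BJ)/def2-SVP. At the saddle point I find C7-C9 with a bond order of 0.29 at the transition state and O2-C1 with a bond order of 0.44. Converted into progress, C7-C9 stands at 29% of its change in bond order, and O2-C1 stands at 57% of its change in bond order. O2-C1 is further along than C7-C9 at the transition state. The four bonds that only change order come out as C4-O2 with a bond order of 1.33 at the transition state, C1-C8 with a bond order of 1.32 and C7-C4 with a bond order of 1.51, and then C8-C9 with a bond order of 1.58. For the whole picture, along the path the bonds change in one stage, with a synchronicity of 0.68 at the transition state. Averaging over the pair, the two forming and breaking bonds have made 43% of their change in bond order on average at the transition state. Where the saddle point lies along the way: the blind forecast that the transition state would be early does not hold: the saddle point is central.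

Charges, reactant next to saddle point for the same atom. O2 goes from -0.31 e on O2 at the reactant end of the path to -0.43 e on O2 at the transition state. C1 goes from 0.13 e on C1 at the reactant end of the path to 0.00 e on C1 at the transition state. By these charges, the forecaster's guess that positive charge would grow on C1 does not hold.

Finally the energies. Convention for these notes: energies are given in free energy (harmonic, 1 M) at ωB97M-V/def2-TZVP//B3LYP-D3(BJ)/def2-SVP in the gas phase, unless something else is named, and a barrier is counted from the reactant at its lowest located minimum. The step comes with a -19.5 kcal/mol reaction energy in free energy (harmonic, 1 M) between the separate, relaxed molecules of the two sides at ωB97M-V/def2-TZVP//B3LYP-D3(BJ)/def2-SVP in the gas phase. A check on the medium: going from the gas phase to a conductor-like polarizable continuum model of toluene at B3LYP-D3(BJ)/def2-SVP, in electronic energy, moves the barrier, counted from the reactant at its lowest located minimum, by 0.8 kcal/mol, which counts as about the same. For acetonitrile, going from the gas phase to the SMD (solvation model based on density) continuum model of acetonitrile at B3LYP-D3(BJ)/def2-SVP, in electronic energy, lowers the barrier, counted from the reactant at its lowest located minimum, by 1.7 kcal/mol. How high is the climb, and how does it spread over the functionals? Here with the saddle point and the minima on both sides kept as optimised at B3LYP-D3(BJ)/def2-SVP, the barrier in free energy (harmonic, 1 M) above the reactant at its lowest located minimum in the gas phase comes to 30.2 kcal/mol at B3LYP-D3(BJ)/def2-SVP, 28.0 kcal/mol at B3LYP-D3(BJ)/def2-TZVP, 34.8 kcal/mol at M06-2X/6-31G(d), 34.7 kcal/mol at M06-2X/def2-TZVP and 33.9 kcal/mol at ωB97M-V/def2-TZVP. Against that final value, the blind forecast of 27.0 kcal/mol for the barrier in free energy (harmonic, 1 M) above the reactant at its lowest located minimum at ωB97M-V/def2-TZVP//B3LYP-D3(BJ)/def2-SVP in the gas phase came out 6.9 kcal/mol too low.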